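`c1coc(-c2cc[n:7]cc2)c1.C[C:1](=[O:4])[O:6][OH:5]`

I start with what sits where. N7 is a ring nitrogen with two ring carbons as neighbours and nothing else on it. The ring that holds this nitrogen is six-membered. It carries a five-membered ring containing one oxygen. That ring stands on the ring carbon opposite N7. In the other molecule, O5 bears H5 and is joined to O6. O6 is joined to C1, and C1 bears a methyl group and the doubly bonded O4.

I write the whole step down: `c1coc(-c2cc[n:7]cc2)c1.C[C:1](=[O:4])[O:6][OH:5]>>c1coc(-c2cc[n+:7]([O-:5])cc2)c1.C[C:1]([OH:4])=[O:6]`

The step drawn here, read from left to right, is an oxidation of a pyridine at nitrogen to its N-oxide by a peracid.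

Now I go through the bonds. N7-O5 forms. O5-O6 breaks. O5-H5 breaks, and H5-O4 forms. C1-O4 drops to a single bond, and O6-C1 rises to a double bond. So two bonds form and two break. On the right, N7 has a formal plus charge and O5 a formal minus charge. C1 keeps its methyl group, and O4 now bears the former H5.

The saddle point and the minima on both sides were optimised at B3LYP-D3(BJ)/def2-SVP, in gas phase. Every other level is a single point on those geometries. How high is the barrier at the geometry's own level? What do the other levels give for this same saddle point? What reaction energy goes with each? And how far does each barrier lie from the first one?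

Time for energies. Barriers are counted from the separated molecules; unless something else is named they are given in electronic energy, in the gas phase, at B3LYP-D3(BJ)/def2-SVP. The calculation gives a barrier in electronic energy above the separated molecules at B3LYP-D3(BJ)/def2-SVP in the gas phase that comes to 11.7 kcal/mol. I stay with the basis set of the optimisation and change the method. That single point yields a barrier in electronic energy above the separated molecules at B3LYP/def2-SVP//B3LYP-D3(BJ)/def2-SVP in the gas phase that comes to 14.4 kcal/mol. Then I change method and basis set at once. Here I get a barrier in electronic energy above the separated molecules at PBE0-D3(BJ)/def2-TZVP//B3LYP-D3(BJ)/def2-SVP in the gas phase that comes to 16.9 kcal/mol. One more method remains, with its own basis set. The last single point brings a barrier in electronic energy above the separated molecules at M06-2X/6-311+G(d,p)//B3LYP-D3(BJ)/def2-SVP in the gas phase that comes to 23.7 kcal/mol.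

Now I turn to the two ends of the step, with `[O-][n+]1ccc(-c2ccco2)cc1` and `CC(=O)O` on the right. I begin with a reaction energy in electronic energy between the separate, relaxed molecules of the two sides at B3LYP-D3(BJ)/def2-SVP in the gas phase that comes to -26.3 kcal/mol. Beside it I put a reaction energy in electronic energy between the separate, relaxed molecules of the two sides at B3LYP/def2-SVP//B3LYP-D3(BJ)/def2-SVP in the gas phase that comes to -26.0 kcal/mol. Next I write down a reaction energy in electronic energy between the separate, relaxed molecules of the two sides at PBE0-D3(BJ)/def2-TZVP//B3LYP-D3(BJ)/def2-SVP in the gas phase that comes to -26.6 kcal/mol. I close this list with a reaction energy in electronic energy between the separate, relaxed molecules of the two sides at M06-2X/6-311+G(d,p)//B3LYP-D3(BJ)/def2-SVP in the gas phase that comes to -24.8 kcal/mol.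

One question is left, the distance of each barrier from the first one. I keep the same order. Going from B3LYP-D3(BJ)/def2-SVP to B3LYP/def2-SVP//B3LYP-D3(BJ)/def2-SVP, in electronic energy in the gas phase, raises the barrier, counted from the separated molecules, by 2.7 kcal/mol. Next in line, going from B3LYP-D3(BJ)/def2-SVP to PBE0-D3(BJ)/def2-TZVP//B3LYP-D3(BJ)/def2-SVP, in electronic energy in the gas phase, raises the barrier, counted from the separated molecules, by 5.2 kcal/mol. Finally, going from B3LYP-D3(BJ)/def2-SVP to M06-2X/6-311+G(d,p)//B3LYP-D3(BJ)/def2-SVP, in electronic energy in the gas phase, raises the barrier, counted from the separated molecules, by 12.0 kcal/mol.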